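Have a look at the drawing with me: `O=[c:6]1[o:3][c:9](-c2ccc(C3CC3)cc2)[n:5][s:8]1>>O=[C:6]=[O:3].c1cc([C:9]#[N+:5][S-:8])ccc1C1CC1`. As drawn, from left to right, this step is a loss of carbon dioxide from a 1,3,4-oxathiazol-2-one to a nitrile sulfide.

What sits on the reacting atoms? C6 carries an exocyclic oxygen through a double bond. C9 carries a benzene ring, and that benzene ring bears a cyclopropyl group para to C9. N5, S8 and O3 carry no substituent of their own. You are looking at one molecule on the left, built around a five-membered ring. Walk along that ring and you meet C6, O3, C9, N5 and S8, and then C6 again. The drawing gives the reactant no formal charges.

How many molecules stand on the right? Two. One is carbon dioxide, made up of C6, O3 and the exocyclic oxygen. The other is the nitrile sulfide: the cyclopropyl-bearing benzene ring on C9, then N5, then S8 at the end of an open chain. This molecule has a formal plus charge on N5 and a formal minus charge on S8.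

Which bonds are gone? C9-O3 breaks, and S8-C6 breaks, which opens the ring and divides its atoms between the two products. Which bonds are new? As drawn, the product side joins no pair of atoms that was unbonded in the reactant. What you do see there is C6-O3 drawn as a double bond and C9-N5 drawn as a triple bond.

The geometries come from B3LYP-D3(BJ)/def2-SVP and stay the same at both levels; all energies are electronic energies in the gas phase; by reaction energy is meant the difference between the separate, relaxed molecules of the two sides. From B3LYP-D3(BJ)/def2-SVP to ωB97M-V/def2-TZVP this step's reaction energy goes from 14.6 kcal/mol to 21.7 kcal/mol; that is a shift of +7.1 kcal/mol. Over 261 counted steps of this class, the same change of level shifts the reaction energy by +7.5 kcal/mol in the median, by +6.1 kcal/mol to +9.0 kcal/mol in eight of ten; this step is among those counted and lies inside that span. As to a further step of the class, add 7.5 kcal/mol to its reaction energy at B3LYP-D3(BJ)/def2-SVP to estimate the one at ωB97M-V/def2-TZVP, allowing 1.5 kcal/mol, as far as that span reaches from the median; what the margin covers is the shift's spread among the counted steps, not the error of either level. On this step: 14.6 kcal/mol plus 7.5 kcal/mol gives 22.1 kcal/mol, against 21.7 kcal/mol at ωB97M-V/def2-TZVP, 0.4 kcal/mol away, inside the margin.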